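Let us start at the reactant end, with both partners still intact on the board. On the left we have `C/[CH:2]=[N+:1](/C)[O-:9]`: the carbon C2 carries a methyl group and a hydrogen and is drawn with a double bond to N1, N1 carries its own methyl group and a formal positive charge, and O9 sits on N1 with a formal negative charge. On the right we have `N#C[C:4](C#N)=[CH2:8]`: C4 bears the two cyano groups, and C8 is a plain methylene end, joined to C4 by a double bond. The product we are heading for is `C[C@@H:2]1[N:1](C)[O:9][CH2:8][C:4]1(C#N)C#N`, a five-membered ring made of C2, N1, O9, C8 and C4.

Reading the two drawings against each other, we can say what has to happen. C2-C4 forms. O9-C8 forms. C2-N1 drops to a single bond, and C4-C8 drops to a single bond as well. Two new bonds, then, at the two ends of the three-atom unit.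

That leaves us with questions which the drawings cannot settle. Do the two new bonds change side by side, or one and then the other? Where on the path does the transition state lie? How high is the climb?

We need a common language for the numbers that follow: the charges are IAO charges and the bond orders are of Wiberg's kind, in the IAO basis. And for the energies: the level is B3LYP-D3(BJ)/def2-SVP in the gas phase and the energies are given in electronic energy, unless something else is named; a barrier is counted from the complex of the two partners.

Now we walk along the path. At the very start of the stretch, what we want to look at is how the two pairs of atoms stand, carbon against carbon at one end, oxygen against the methylene carbon at the other. In the calculation, 3% into the stretch of the path in which the bonds change, the electronic energy at B3LYP-D3(BJ)/def2-SVP in the gas phase stands at 1.7 kcal/mol above the complex of the two partners; C2-C4 is 3.01 Å long (bond order 0.04), O9-C8 is 2.20 Å long (0.20).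

Next we ask where the top is, and how the same two contacts look there. The computed path says that the transition state comes at 49% of the stretch of the path in which the bonds change. At that place, 49% into the stretch of the path in which the bonds change, the electronic energy at B3LYP-D3(BJ)/def2-SVP in the gas phase stands at 8.8 kcal/mol above the complex of the two partners; C2-C4 is 2.53 Å long (bond order 0.21), O9-C8 is 1.63 Å long (0.69).

So how high is the climb? For the saddle point we have a barrier of 8.8 kcal/mol in electronic energy above the complex of the two partners at B3LYP-D3(BJ)/def2-SVP in the gas phase. A single-point energy on the same geometry yields a barrier of 8.4 kcal/mol in electronic energy above the complex of the two partners at ωB97M-V/def2-TZVP//B3LYP-D3(BJ)/def2-SVP in the gas phase.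

From the top we go on toward the ring. The thing to watch at the product end is the carbon-carbon contact, beside the carbon-oxygen one. Close to the end of the stretch, 96% into the stretch of the path in which the bonds change, the electronic energy at B3LYP-D3(BJ)/def2-SVP in the gas phase stands at 5.5 kcal/mol below the complex of the two partners; C2-C4 is 1.77 Å long (bond order 0.78), O9-C8 is 1.45 Å long (0.94).

That brings us back to the question of sequence, which we left open at the beginning. Followed over its whole length, the path has a single stage, and along the path O9-C8 changes before C2-C4.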